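`CC(C)(C)[CH:4]=[C:6]=O.BrC=[C:8]=[O:5]`

The tert-butyl group sits directly on C4 of `CC(C)(C)[CH:4]=[C:6]=O`, and the only other thing on that carbon is one hydrogen. C4 is double-bonded to C6, and C6 is double-bonded to its own oxygen, so this molecule is a ketene with the tert-butyl group one atom away from C6. The partner, `[O:5]=[C:8]=CBr`, is a ketene as well. Here a bromine and one hydrogen sit on the unlabelled end carbon, that carbon is double-bonded to C8, and C8 is double-bonded to O5. Neither C8 nor O5 carries a group of its own; the bromine stands one atom away from C8.

The whole change, with the labels on the reacting atoms, is `CC(C)(C)[CH:4]=[C:6]=O.BrC=[C:8]=[O:5]>>CC(C)(C)[C@H:4]1[C:6](=O)[O:5]/[C:8]1=C/Br`. Two bonds form between the molecules. C4-C8 forms and C6-O5 forms, while C4-C6 drops to a single bond and C8-O5 drops to a single bond.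

The product is `CC(C)(C)[C@H:4]1[C:6](=O)[O:5]/[C:8]1=C/Br`. It is built on a four-membered ring of three carbons and one oxygen. Going round that ring, the atoms run C4, C6, O5, C8 and back to C4. The tert-butyl group and the hydrogen stay on C4, which is drawn as a stereocentre. C6 keeps its own oxygen as a carbonyl outside the ring, and it is now tied to O5, an ester link within the ring. C8 stays double-bonded to the end carbon outside the ring, and that carbon still carries the bromine and its hydrogen.

For this reaction's class there is a card, counted over 47 reactions that we computed ourselves; as drawn, each is a [2+2] cycloaddition of two ketenes to a 4-alkylidene beta-lactone (the diketene type), and each has a path that joins its two ends; all of them pair two ketenes with at most one group each, and have a halogen as their varied group. The level is ωB97M-V/def2-TZVP//B3LYP-D3(BJ)/def2-SVP in the gas phase, the energies are electronic, and a barrier counts from the separated molecules. From 9.3 kcal/mol to 18.6 kcal/mol run the middle eight tenths of the card's barriers; the median of all is 13.7 kcal/mol. The card's test on itself: each member is left out in turn and given the median of the others; the mean absolute error is 2.9 kcal/mol, and 40% of the estimates lie within two kcal/mol. For this reaction the estimate, the median of the other members, is 13.6 kcal/mol. Computed for this reaction itself, the barrier is 18.8 kcal/mol. Against the card's middle eight tenths this barrier lies over the span's upper end. At 5.2 kcal/mol too low, the estimate's miss is larger than the card's mean error of 2.9 kcal/mol. At the saddle point, for C4-C8 eight of ten of the card's reactions have 1.64 Å to 1.92 Å, the card estimates 1.78 Å, and the calculation gives 1.88 Å; for C6-O5 eight of ten of the card's reactions have 2.35 Å to 2.60 Å, the card estimates 2.45 Å, and the calculation gives 2.31 Å. The saddle point is early, judged by how far the bond changes have come.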